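`[Pd:4]<-1([Br:2])([c:6]2cc(C#Cc3cc4CCNC(=O)c4cc3)ccc2)(<-[CH2:5]=[CH:1]1C(OC)=O)<-[C:3]1N(C(C)C)C=CN1C(C)C`

Br2 and C3 stay on Pd4 on both sides of this step, C1 keeps its methyl ester, and the aryl ring keeps its alkyne arm, which sits meta to C6 and leads to a lactam ring fused to a benzene ring. The step is drawn here: `[Pd:4]<-1([Br:2])([c:6]2cc(C#Cc3cc4CCNC(=O)c4cc3)ccc2)(<-[CH2:5]=[CH:1]1C(OC)=O)<-[C:3]1N(C(C)C)C=CN1C(C)C>>[Pd:4]<-12([Br:2])(<-[c:6]3([cH]1c(C#Cc1cc4CCNC(c4cc1)=O)ccc3)[CH2:5][C@@H:1]2C(OC)=O)<-[C:3]1N(C(C)C)C=CN1C(C)C`. An arrow shows a ligand atom that lends electrons to the metal, and arrows from neighbouring carbons stand for one side-on hold. At the start Pd4 holds a diisopropyl imidazolylidene carbene and bromide, beside the aryl carbon C6 and the alkene C1-C5. What happens here is an insertion of an alkene into a bond between palladium and an aryl carbon. As drawn, C6-C5 forms, Pd4-C5 breaks, C1-C5 drops from a double to a single bond and Pd4-C6 loosens. Behind structures and energies stands the neural network potential OrbMol v2. In the product drawing C5 is a methylene group bonded to both C6 and C1, and C1 stays on Pd4 with its ester. At the start C6 stands across Pd4 from Br2, at the end C1 from C3, and no rearranged form was examined. The alkene starts near the plane of the other ligands, so no turn from an upright form is in the barrier. At the end the ring that moved is held side-on by Pd4, through C6 and a neighbouring carbon, drawn as two arrows.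

The forecaster had the drawing, the kind of step, the method and a note on the starting form, but no number. The forecaster began from a neutral square-plane metal and read the carbene as a strong donor that left the metal less electrophilic and loosened its hold on C5 and C1. It took the ester on C1 to polarise the alkene and make C5, the unsubstituted end, the electrophilic terminus, with the migrating aryl attacking there and the metal staying on C1, the electronically favoured sense. The remote alkynyl lactam arm seemed of little account, and the isopropyl groups added only modest crowding. With no cationic charge on the metal, it settled on a moderate barrier. For the product it weighed a weak alkene donation and a carbon pi bond against a new carbon-carbon sigma bond, with the ester helping the metal-alkyl bond and the aryl ring partly refilling the vacated site, and it called the step clearly exothermic. It pictured the saddle as a compact ring of Pd4, C6, C5 and C1, early to middle along the path, with the aryl carbon keeping its grip on the metal as it migrated.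

The calculation follows the new bond first. C6-C5 is 2.70 Å in the reactant form, 1.97 Å at the saddle point and 1.52 Å in the product form. On C6-C5 at the saddle point the forecaster said 2.03 Å, which is 0.06 Å too long. Pd4-C6 is 2.03 Å in the reactant form and 2.11 Å at the saddle point, and the guess for Pd4-C6 in the transition structure, 2.12 Å, came out 0.01 Å too long. Pd4-C5 comes to 2.30 Å in the transition structure, against 2.31 Å in the reactant form and 2.73 Å in the product form. Pd4-C1 is 2.11 Å at the saddle point and 2.07 Å in the product form. C1-C5 is 1.36 Å in the reactant form, 1.42 Å in the transition state and 1.52 Å in the product form. In the reactant form Pd4-Br2 is 2.55 Å, at the saddle point 2.47 Å, in the product form 2.44 Å, and Pd4-C3 is 2.01 Å in the reactant form, 2.05 Å at the saddle point and 2.10 Å in the product form. OrbMol v2 approximates ωB97M-V/def2-TZVPD; a small network taught at that level on like steps corrected the electronic energies. The account now turns to the energy profile. The scale is gas-phase electronic energy, from the starting form, unless said otherwise. The step carries a barrier that comes to 12.0 kcal/mol in electronic energy. The barrier belongs to one starting conformer. For the barrier in electronic energy the forecast came to 15.0 kcal/mol, 3.0 kcal/mol too high. The same path carries a free energy barrier of 12.7 kcal/mol at 298 K and one atmosphere (Grimme's treatment of low modes), and the free energy of the step at 298 K comes to -11.2 kcal/mol. The thermal terms come from the uncorrected potential. The step ends 11.8 kcal/mol below its start in electronic energy. That leaves 23.8 kcal/mol in electronic energy for the reverse step. The guess of -13.0 kcal/mol for end minus start in electronic energy ended up 1.2 kcal/mol too low.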